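Look at what sits around the reacting atoms in this reaction: `c1(c(-c2ncccc2)c2c([n:7]n1)n[nH]c2N)-c1ccccn1.[CH3:8][Cl:5]>>c12c(-c3ccccn3)c(-c3ncccc3)n[n+:7](c1n[nH]c2N)[CH3:8].[Cl-:5]`. N7 is a ring nitrogen, bonded to a second ring nitrogen and to a ring-fusion carbon. That second nitrogen is bonded to a carbon bearing a pyridyl group. The fused system holds a six-membered ring and a five-membered ring: the five-membered ring bears the amino group, and the six-membered ring bears two pyridyl groups. On the other side of the reaction, C8 carries three hydrogens and Cl5. Between the two sides, N7-C8 forms and C8-Cl5 breaks, N7 carries a positive charge in the product, and Cl5 stands alone as chloride.

What happens here is an SN2 attack on an alkyl halide by a pyridine-type nitrogen.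

What is open here? How large is the barrier, and which number do you call the barrier? For this case, barriers start from the separated molecules, in gas-phase electronic energy, unless noted. The coordinates and energies come from a neural network potential named OrbMol v2. The saddle point gives a barrier of 28.8 kcal/mol in electronic energy above the isolated molecules. The path started from a single starting conformer.

Is that the only number? Let us turn to another kind of energy. In the treatment of low modes after Grimme, each vibration's entropy lies between that of a harmonic oscillator and that of a free rotor, the softer the vibration the closer to the rotor, while zero-point energy and enthalpy stay harmonic. In free energy, you get a barrier of 40.7 kcal/mol in free energy (298 K, 1 atm, low modes treated after Grimme) above the separate molecules. Set beside the bare number, in free energy, the barrier counted from the isolated molecules lies 11.9 kcal/mol above its value in electronic energy.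

Now ask where the zero lies. Two molecules give you two zeros. You have used one of them; the other is the minimum in which the two partners lie together. This second zero gives a barrier of 34.0 kcal/mol in electronic energy above the complex of both partners. Counting from the complex of the two partners instead of the isolated molecules puts 5.2 kcal/mol on the electronic barrier. Turn to free energy once more and you have a barrier of 35.6 kcal/mol in free energy above the complex of both partners. The potential stands in for ωB97M-V/def2-TZVPD.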